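`c1ccccc1-c1c(-c2ccccc2)c2[c:9]([nH]nc2nn1)[O-:8].C[CH2:4][Br:3]`

The bonds at stake are O8-C4 and C4-Br3, in the reaction `c1ccccc1-c1c(-c2ccccc2)c2[c:9]([nH]nc2nn1)[O-:8].C[CH2:4][Br:3]>>[nH]1nc2c([c:9]1[O:8][CH2:4]C)c(-c1ccccc1)c(-c1ccccc1)nn2.[Br-:3]`. O8-C4 forms and C4-Br3 breaks. The substrate has two fused rings, one five-membered and one six-membered, with two phenyl groups on the six-membered ring. In the reactants O8 bears the formal negative charge and is bonded to C9, and C4 is the methylene carbon of the bromoethane, bonded to Br3. In the products O8 is bonded to both C9 and C4, and Br3 is a bromide anion. In kind, the step is a substitution of halide by an aryloxide. How high does the saddle point between these two sides stand? Is that height one number, or does it depend on the kind of energy and on the zero of the count?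

For these questions, counting starts at the separated molecules, in gas-phase electronic energy, if nothing else is said. The source of both geometries and energies is the neural network potential OrbMol v2. This step has a barrier of 8.6 kcal/mol in electronic energy above the separated molecules. Free energy is the next kind to consider, with low modes treated after Grimme. That treatment places each vibration between an oscillator and a free rotor, and the softer the vibration, the closer it stands to the rotor. The same saddle point then carries a barrier of 22.0 kcal/mol in free energy (Grimme's treatment of low modes, 298 K, 1 atm) above the separated molecules. In free energy, the barrier counted from the isolated molecules lies 13.4 kcal/mol higher than in electronic energy. A single starting conformer lies behind the barrier.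

From where is the barrier counted? For two partners there are two zeros to choose from. The saddle point also carries a barrier of 20.7 kcal/mol in electronic energy above the complex of both partners. Counting from the complex of the two partners instead of the separated molecules puts 12.1 kcal/mol on the electronic barrier. Beside these stands a barrier of 21.3 kcal/mol in free energy above the complex of the two partners. The potential was fitted to ωB97M-V with def2-TZVPD.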